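What can be read off the drawings alone? One partner is `C=[N:7][CH3:5]`: N7 is doubly bonded to a methylene carbon and carries the methyl carbon C5. The other is `C/[N:8]=[CH:3]/O`: C3 bears a hydroxyl group and a hydrogen and is doubly bonded to N8, which carries a methyl group of its own. The product is `C=[N:7][CH:3](O)[N:8](C)[CH3:5]`. Comparing the two sides, C3-N7 forms, N8-C5 forms and C5-N7 breaks, and the double bond C3-N8 drops to a single bond. The methyl group thus leaves N7 and ends on N8, and the reacting atoms N7, C3, N8 and C5 form a ring of four atoms at the transition state.

What would one expect from this, with no number in hand? The forecaster reasoned that the lone pair on N7 attacks C3 and that the electrons of the double bond move onto N8. It reasoned that N7 would then turn cationic and loosen its hold on C5, while N8 would become a nucleophile placed to take up the methyl group. The forecaster argued that a methyl carbon passed round so small a ring could not reach the linear backside geometry it would like, so the cost should be high. The forecaster thought that the new bond to C3 must close to supply the push, so the path should run in two stages through one transition state. That transition state was expected in the methyl transfer and should therefore be late. Within the transfer, the forecaster pictured the cationic N7 pushing the methyl off, so the old bond to C5 should change before the new one.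

Before any of this is tested, two conventions have to be known. For energies, barriers are counted from the complex of the two partners; unless something else is named they are given in electronic energy, in the gas phase, at B3LYP-D3(BJ)/def2-SVP. For the bonds, by bond order is meant the Wiberg bond order in the IAO basis.

Where do the atoms stand at the reactant end of the stretch, and what has been paid there? In the calculation, 1% into the stretch of the path in which the bonds change, the electronic energy at B3LYP-D3(BJ)/def2-SVP in the gas phase stands at 15.7 kcal/mol above the complex of the two partners; C3-N7 is 2.17 Å long (bond order 0.14), N8-C5 is 2.82 Å long (0.01), C5-N7 is 1.45 Å long (1.02).

Which bond moves next? Along the path C3-N7 changes before N8-C5. Regarding the number of stages, the blind forecast that the path would run in two stages does not hold: the path has a single stage.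

How high is the top? The path passes over a barrier in electronic energy above the complex of the two partners at B3LYP-D3(BJ)/def2-SVP in the gas phase that comes to 72.6 kcal/mol. A check on the same geometry yields a barrier in electronic energy above the complex of the two partners at ωB97M-V/def2-TZVP//B3LYP-D3(BJ)/def2-SVP in the gas phase that comes to 76.8 kcal/mol. Against the first of these, the blind forecast of 45.0 kcal/mol for the barrier in electronic energy above the complex of the two partners at B3LYP-D3(BJ)/def2-SVP in the gas phase lies 27.6 kcal/mol under the calculated value.

And where on the path does that top lie? The blind forecast that the transition state would be late holds: judged by how far the bond changes have come, the transition state is late.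

What remains is the methyl carbon between its two nitrogen atoms. On the sequence of its two bonds, the forecast that C5-N7 would change before N8-C5 along the path stays open: the calculation does not settle it.

What is left to do near the product end? There the thing to look at is C5 and its distances to N8 and N7: 97% into the stretch of the path in which the bonds change, the electronic energy at B3LYP-D3(BJ)/def2-SVP in the gas phase stands at 42.8 kcal/mol above the complex of the two partners; C3-N7 is 1.44 Å long (bond order 0.98), N8-C5 is 1.85 Å long (0.87), C5-N7 is 2.30 Å long (0.06).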